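I start with what is drawn. The dipole is `COC(=O)[N-:3][N+:1](C)=[CH2:4]`. N3 carries the formal negative charge and the ester group. N1 carries the formal positive charge and a methyl group, and it is double-bonded to C4, a methylene end. The alkene is `C[C:6](CO)=[CH2:9]`. C9 is a bare methylene end. C6 carries a methyl group and a hydroxymethyl group. So one alkene carbon is substituted and the other is not.

Now the fork. C4 must bond to one alkene carbon and N3 to the other. I see two ways to pair them. One way forms C4-C9 and N3-C6, with the substituted carbon at nitrogen: `COC(=O)[N-:3][N+:1](C)=[CH2:4].C[C:6](CO)=[CH2:9]>>COC(=O)[N:3]1[N:1](C)[CH2:4][CH2:9][C@@:6]1(C)CO`. The other way forms C4-C6 and N3-C9, with the substituted carbon at carbon: `COC(=O)[N-:3][N+:1](C)=[CH2:4].C[C:6](CO)=[CH2:9]>>COC(=O)[N:3]1[N:1](C)[CH2:4][C@:6](C)(CO)[CH2:9]1`. In both, C4-N1 drops to a single bond. C6-C9 drops to a single bond as well. Each pairing comes in two forms, endo and exo. That gives me four paths: the endo substituted carbon at nitrogen path, the exo substituted carbon at nitrogen path, the endo substituted carbon at carbon path and the exo substituted carbon at carbon path.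

What should come of this? The forecaster reasoned that C4 would be the electrophilic end of the dipole. It reasoned that C9 would be the nucleophilic end of the alkene. That match should favour the two paths with the substituted carbon at nitrogen. The forecaster judged that N3-C6 would form late and that this would keep the cost of that bond small. The forecaster expected that the endo path would lie below the exo path in that pair, since the hydroxyl hydrogen could reach the carbonyl oxygen of the ester group. The forecaster argued that in the other pairing the endo form would push the groups on C6 against the ester group and the methyl group on N1. It judged that exo would lie below endo there, and that the endo substituted carbon at carbon path would be the highest of all four.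

Here the level is ωB97M-V/def2-TZVP//B3LYP-D3(BJ)/def2-SVP in the gas phase, energies are told in electronic energy and a barrier is measured from the separated molecules, save where something else is named. The four barriers: the blind forecast that the barriers would rise in the order the endo substituted carbon at nitrogen path, the exo substituted carbon at nitrogen path, the exo substituted carbon at carbon path and the endo substituted carbon at carbon path holds as far as the calculation tells them apart: in rising order of the barrier in electronic energy above the separated molecules at ωB97M-V/def2-TZVP//B3LYP-D3(BJ)/def2-SVP in the gas phase: the endo substituted carbon at nitrogen path, 1.0 kcal/mol; the exo substituted carbon at nitrogen path, 2.5 kcal/mol; the endo substituted carbon at carbon path, 9.3 kcal/mol, and the exo substituted carbon at carbon path, 9.5 kcal/mol, about the same.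

I compare the two forms with the substituted carbon at nitrogen. The endo substituted carbon at nitrogen path is favoured over the exo substituted carbon at nitrogen path, of the paths computed. In the calculation, the barrier in electronic energy above the separated molecules at ωB97M-V/def2-TZVP//B3LYP-D3(BJ)/def2-SVP in the gas phase of the exo substituted carbon at nitrogen path lies 1.5 kcal/mol above that of the endo substituted carbon at nitrogen path. Next I go across the fork, endo to endo. The barrier in electronic energy above the separated molecules at ωB97M-V/def2-TZVP//B3LYP-D3(BJ)/def2-SVP in the gas phase of the endo substituted carbon at carbon path lies 8.3 kcal/mol above that of the endo substituted carbon at nitrogen path. Then the exo form across the fork, against the same reference. The barrier in electronic energy above the separated molecules at ωB97M-V/def2-TZVP//B3LYP-D3(BJ)/def2-SVP in the gas phase of the endo substituted carbon at nitrogen path lies 8.5 kcal/mol below that of the exo substituted carbon at carbon path.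

What differs at the transition states? The bond orders are of Wiberg's kind, in the IAO basis and the charges are IAO charges, at B3LYP-D3(BJ)/def2-SVP. The transition state is early in all four paths. I walk the new bonds one path at a time. C4-C9 has covered 39% of the way to its product bond order at the transition state of the endo substituted carbon at nitrogen path, and N3-C6 has covered 22% of the way to its product bond order. At the transition state of the endo substituted carbon at nitrogen path, N3-C6 is less advanced than C4-C9. The exo form of this pairing comes next. C4-C9 has covered 33% of the way to its product bond order at the transition state of the exo substituted carbon at nitrogen path, and N3-C6 has covered 19% of the way to its product bond order. Now I cross the fork, where the new bonds are C4-C6 and N3-C9. C4-C6 has covered 34% of the way to its product bond order at the transition state of the endo substituted carbon at carbon path, and N3-C9 has covered 31% of the way to its product bond order. Then the exo form on this side. C4-C6 has covered 35% of the way to its product bond order at the transition state of the exo substituted carbon at carbon path, and N3-C9 has covered 32% of the way to its product bond order.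

Now the charges at the two ends of the dipole. In rising order of the charge on C4 at the transition state: the endo substituted carbon at carbon path, -0.17 e, and the exo substituted carbon at carbon path, -0.17 e, about the same; the endo substituted carbon at nitrogen path, -0.13 e, and the exo substituted carbon at nitrogen path, -0.13 e, about the same. In rising order of the charge on N3 at the transition state: the exo substituted carbon at nitrogen path, -0.36 e, and the endo substituted carbon at nitrogen path, -0.35 e, about the same; the endo substituted carbon at carbon path, -0.30 e, and the exo substituted carbon at carbon path, -0.29 e, about the same. Does the charge on C4 at the transition state go along with the barrier here?

Among the four paths, in every pair that differs in both, the lower barrier in electronic energy above the separated molecules at ωB97M-V/def2-TZVP//B3LYP-D3(BJ)/def2-SVP in the gas phase goes with the less negative charge on C4 at the transition state; in one further pair the barrier differs though that charge does not.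

Now the two sides of the reaction. In rising order of the reaction energy in electronic energy between the separate, relaxed molecules of the two sides at ωB97M-V/def2-TZVP//B3LYP-D3(BJ)/def2-SVP in the gas phase: the endo substituted carbon at nitrogen path, -56.7 kcal/mol, and the exo substituted carbon at nitrogen path, -56.7 kcal/mol, about the same; the endo substituted carbon at carbon path, -54.5 kcal/mol, and the exo substituted carbon at carbon path, -54.5 kcal/mol, about the same. Does the reaction energy go along with the barrier here?

Among the four paths, in every pair that differs in both, the lower barrier in electronic energy above the separated molecules at ωB97M-V/def2-TZVP//B3LYP-D3(BJ)/def2-SVP in the gas phase goes with the lower reaction energy between the separate, relaxed molecules of the two sides; in one further pair the barrier differs though the reaction energy does not.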